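Which bonds have to be made and broken in `F[C+:4]([CH:3]=[CH2:1])[C:7](c1ccccc1)=[CH2:2]>>F[C:4]1=[C:7](c2ccccc2)[CH2:2][CH2:1][CH+:3]1`? One bond has to be made, C1-C2, and none has to be broken outright. As drawn, from left to right, this step is a 4 pi electrocyclic ring closure of a pentadienyl cation.

Look at the reactant as you have it drawn. What is it? It is a chain of five carbons, running C1, C3, C4, C7, C2, with the formal positive charge on the central atom, C4. That carbon carries a fluorine atom and no hydrogen. On one side of it stands C3, which has one hydrogen and is doubly bonded to the methylene end C1. On the other side stands C7, which carries a phenyl ring and is doubly bonded to the methylene end C2.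

What sits at the two ends? C1 and C2 each carry two hydrogens and no other group, and these are the atoms that have to meet. The substituents stand on the inner atoms: the fluorine atom on C4, the phenyl ring on C7.

Now take the changes one at a time. C1-C2 forms, joining the two methylene ends. C1-C3 drops to a single bond. C7-C2 drops to a single bond.

What do you have in the product? The new bond closes a five-membered ring of carbons. C1 and C2 are now ring methylene groups. A double bond joins C4, with its fluorine atom, to C7, with its phenyl ring. The formal positive charge now stands on C3, which keeps its one hydrogen.

Geometries from B3LYP-D3(BJ)/def2-SVP; on them electronic energies in the gas phase, barriers from the reactant at its lowest located minimum. This step's barrier reads 10.8 kcal/mol at M06-2X/def2-TZVP and 10.1 kcal/mol at ωB97M-V/def2-TZVP, a move by -0.7 kcal/mol. Over 188 steps of the class, computed alike, that change has a median of -1.2 kcal/mol; its middle eight tenths run from -1.7 kcal/mol to -0.8 kcal/mol: this step lies over the upper end of that span. What to allow for on a next step of this class computed alike: 0.5 kcal/mol around the barrier at M06-2X/def2-TZVP with the class's median added, as in eight of ten or more of these steps. This step's own sum, 9.6 kcal/mol, misses its barrier at ωB97M-V/def2-TZVP by 0.5 kcal/mol: within the allowance; that allowance is the span's longer side: a step can lie beyond the nearer end of the span and within the allowance; taken as it is, the barrier at M06-2X/def2-TZVP misses that at ωB97M-V/def2-TZVP by 0.7 kcal/mol; this step is itself among the 188 steps counted.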